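`C[CH2:4][OH:9].Clc1ccccc1[C:8](C1CC1)=[O:3]`

If I swap the 2-chlorophenyl group on this ketone for a cyclobutyl group, what happens to the hydrogen transfer from the alcohol?

One group is all that separates your two reactions: the group on C8. The 2-chlorophenyl member is drawn as `C[CH2:4][OH:9].Clc1ccccc1[C:8](C1CC1)=[O:3]>>C[CH:4]=[O:9].Clc1ccccc1[C@@H:8](C1CC1)[OH:3]`, and the cyclobutyl member as `C[CH2:4][OH:9].C1CC([C:8](C2CC2)=[O:3])C1>>C[CH:4]=[O:9].C1CC([C@H:8](C2CC2)[OH:3])C1`. Let us read the labels together. The alcohol `C[CH2:4][OH:9]` carries H9 on O9 and H4 on C4. The ketone carries O3 on C8, and C8 is the atom that bears the varied group. Both ketones also carry a cyclopropyl ring, which stays as drawn. Two bonds form, H4-C8 and H9-O3, and two break, H4-C4 and O9-H9. C4-O9 rises to a double bond, and C8-O3 drops to a single bond. The alcohol ends as `CC=O`, and the ketone ends as `O[C@@H](c1ccccc1Cl)C1CC1` or `O[C@H](C1CCC1)C1CC1`. The varied group therefore sits directly on an atom that gains a bond.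

That leaves three questions. Does the swap alter the barrier? How far has each bond come at the transition state? And where does each reaction end?

A word on the energies: unless something else is named, barriers are counted from the separated molecules and given in electronic energy, in the gas phase, at ωB97M-V/def2-TZVP//B3LYP-D3(BJ)/def2-SVP. In the calculation, going from the 2-chlorophenyl member to the cyclobutyl member raises the barrier in electronic energy above the separated molecules at ωB97M-V/def2-TZVP//B3LYP-D3(BJ)/def2-SVP in the gas phase by 2.5 kcal/mol, from 27.3 kcal/mol to 29.8 kcal/mol.

Now look at the transition states, one pair of bonds at a time. For the bonds, by bond order is meant the Wiberg bond order in the IAO basis, at B3LYP-D3(BJ)/def2-SVP. The group stands on C8. The next bond to ask about is H4-C8, the one that reaches that atom, and then H4-C4, the bond that gives up the same hydrogen. How far has each of those two come in the cyclobutyl member? There, at the transition state of the cyclobutyl member, H4-C4 and H4-C8 are about equally far along. Then comes the hydrogen that passes between the two oxygens, where H9-O3 and O9-H9 are about equally far along at the transition state of the cyclobutyl member. Now take the 2-chlorophenyl member, with all four bonds in one view: at the transition state of the 2-chlorophenyl member, H4-C8, H9-O3, H4-C4 and O9-H9 are about equally far along. Set the members side by side, and the two members are about the same in the H4-C8 distance, the H9-O3 distance, the H4-C4 distance, the O9-H9 distance, the mean share of their change in bond order that the four forming and breaking bonds have made and the synchronicity, all at the transition state. As for the place of the saddle point on the path, the transition state is central in both members.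

Where does each reaction end? Computed for both members, the reaction energy in electronic energy between the separate, relaxed molecules of the two sides at ωB97M-V/def2-TZVP//B3LYP-D3(BJ)/def2-SVP in the gas phase for the cyclobutyl member, 6.3 kcal/mol, is higher than that for the 2-chlorophenyl member, 3.3 kcal/mol.

The two barriers can also be set side by side a second way: the barrier in electronic energy above the separated molecules at B3LYP-D3(BJ)/def2-SVP in the gas phase for the cyclobutyl member, 20.8 kcal/mol, is higher than that for the 2-chlorophenyl member, 17.8 kcal/mol.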